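The methyl member: `CO[C:3](=O)[CH-:8][N+:9](C)(C)[C@H:4](C)[CH:2]=[CH2:5]>>CO[C:3](=O)[C@H:8]([CH2:5]/[CH:2]=[CH:4]/C)[N:9](C)C`

The cyanomethyl member: `CO[C:3](=O)[CH-:8][N+:9](C)(C)[C@H:4](CC#N)[CH:2]=[CH2:5]>>CO[C:3](=O)[C@H:8]([CH2:5]/[CH:2]=[CH:4]/CC#N)[N:9](C)C`

The two reactions shown share their class: either one, taken from left to right as drawn, is a [2,3]-sigmatropic rearrangement of an allylic sulfonium or ammonium ylide.

Same core in both reactions. On the left-hand side stands an ammonium ylide: N9 carries the positive charge and two methyl groups, C8 carries the negative charge and the ester group, and N9 is bonded to both C8 and C4. C4 also bears a vinyl unit, with C2 attached to C4 and C5 at the open end. On the right-hand side stands a neutral tertiary amine with the ester group on the neighbouring C8 and an open-chain alkene on that same carbon.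

Two sigma bonds change: C5-C8 forms and C4-N9 breaks. C5-C2 drops to a single bond, and C2-C4 rises to a double bond. Both formal charges are gone on the right-hand side. The stereocentre at C4 on the left-hand side is gone too, and C8 is a stereocentre on the right-hand side.

The one changed group is the substituent on C4: a methyl group in the methyl member, a cyanomethyl group in the cyanomethyl member. On the left-hand side it sits directly on C4, an atom whose bonds change, and C4 is bonded to N9. On the right-hand side it sits on the same atom, now an end of the C2-C4 double bond.

One definition serves both members: right-hand side less left-hand side, taken between the reactant and the product, each at its lowest located minimum; which member has the lower, that is the more negative, reaction energy is said only for differences above 1.0 kcal/mol; what is compared throughout is the reaction energy at B3LYP-D3(BJ)/def2-SVP in the gas phase; the same structures, optimised at B3LYP-D3(BJ)/def2-SVP, are used for both kinds of energy, and the harmonic frequencies come from that level; in the free energies the temperature is 298.15 K and each molecule is an ideal gas at 1 atm.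

For the reaction energy in electronic energy the calculation returns -41.8 kcal/mol for the methyl member and -38.2 kcal/mol for the cyanomethyl member, so that the methyl member lies 3.6 kcal/mol lower.

The methyl member has a reaction energy of -43.7 kcal/mol in free energy, the cyanomethyl member one of -39.8 kcal/mol, so that the methyl member lies 3.9 kcal/mol lower.

The difference, the cyanomethyl member's reaction energy less the methyl member's, is what a formal exchange would cost or give: the cyanomethyl member's reaction forwards together with the methyl member's backwards.

Between electronic energy and free energy the shifts in reaction energy are -1.9 kcal/mol for the methyl member, -1.6 kcal/mol for the cyanomethyl member: the difference goes from +3.6 kcal/mol to +3.9 kcal/mol, a change of 0.3 kcal/mol.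

From 41 reactions of this class 32 pairs were formed and counted: a reaction energy shifts by 1.4 kcal/mol in the median, a difference by 0.5 kcal/mol (sizes only); eight in ten differences change by 0.8 kcal/mol at most; ranking is possible in electronic energy for 12 pairs: in free energy the ranking comes out the same in 10, opposite in none, too close to call in 2; this pair is one of the pairs counted for the class.

If a pair is a new one of this class, take the difference in free energy to be its value in electronic energy: within 0.8 kcal/mol of that value eight times out of ten; the ranking is kept in 10 of 12 ranked pairs; single reaction energies are shifted at least twice as much, 1.4 kcal/mol against 0.5 kcal/mol in the median; whether the harmonic treatment is right in itself, these counts do not say.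

This pair's own difference changes by 0.3 kcal/mol between the two settings, within the rule's 0.8 kcal/mol; and the methyl member keeps the lower reaction energy from electronic energy to free energy.

How often such an estimate holds was counted on some computed cases of the class; for further cases it may hold less often.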